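`C[C:1](C)=[N+:8]=[N-:2].COC(=O)C[C:9](C)=[CH2:6]`

How high is the barrier of this step, and how far does that number differ from one level of theory to another?

The ring in which the bonds change runs through C1, N8, N2, C6 and C9 of `C[C:1](C)=[N+:8]=[N-:2].COC(=O)C[C:9](C)=[CH2:6]>>COC(=O)C[C@:9]1(C)[C:1](C)(C)[N:8]=[N:2][CH2:6]1`. At the saddle point these reacting atoms form a ring of five atoms. The step drawn here, read from left to right, is a 1,3-dipolar cycloaddition of a diazo compound to an alkene. Read the two partners atom by atom. C1 carries two methyl groups and is joined to N8, and N8 is joined to the terminal N2. C9 carries a methyl group and the side chain with the ester group, and it is double-bonded to the methylene end C6. C1-C9 forms and N2-C6 forms, so the ring closes at both ends. C1-N8 drops to a single bond, and C9-C6 drops to a single bond.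

The saddle point and the minima on both sides were optimised at B3LYP-D3(BJ)/def2-SVP, and every other level here is a single point on those structures. Two questions are open. How high does the saddle point stand, and what does each level give for the barrier and the reaction energy?

Unless something else is named, an energy here is an electronic energy at B3LYP-D3(BJ)/def2-SVP in the gas phase and a barrier is counted from the separated molecules. On the optimised structures, the step has a 12.5 kcal/mol barrier above the separated molecules, in electronic energy at B3LYP-D3(BJ)/def2-SVP in the gas phase. Its two sides are separated by a reaction energy that comes to -32.8 kcal/mol between the separate, relaxed molecules of the two sides, in electronic energy at B3LYP-D3(BJ)/def2-SVP in the gas phase.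

Next in line is B3LYP/def2-SVP. This single point yields a 22.7 kcal/mol barrier above the separated molecules, in electronic energy at B3LYP/def2-SVP//B3LYP-D3(BJ)/def2-SVP in the gas phase. For the two sides it yields a reaction energy that comes to -20.8 kcal/mol between the separate, relaxed molecules of the two sides, in electronic energy at B3LYP/def2-SVP//B3LYP-D3(BJ)/def2-SVP in the gas phase. At B3LYP-D3(BJ)/def2-SVP, in electronic energy, the D3(BJ) dispersion term lowers the barrier, counted from the separated molecules, by 10.2 kcal/mol.

Now take another functional with two basis sets, M06-2X/6-31G(d) and then M06-2X/def2-TZVP. The calculation with the smaller name of the pair comes first. It yields a 14.0 kcal/mol barrier above the separated molecules, in electronic energy at M06-2X/6-31G(d)//B3LYP-D3(BJ)/def2-SVP in the gas phase. The two sides of the step stand at a reaction energy that comes to -43.3 kcal/mol between the separate, relaxed molecules of the two sides, in electronic energy at M06-2X/6-31G(d)//B3LYP-D3(BJ)/def2-SVP in the gas phase. With B3LYP-D3(BJ)/def2-SVP as the reference, M06-2X/6-31G(d)//B3LYP-D3(BJ)/def2-SVP gives a barrier, counted from the separated molecules, that is 1.5 kcal/mol higher, in electronic energy in the gas phase.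

With the second basis set, the saddle point comes out at a 17.7 kcal/mol barrier above the separated molecules, in electronic energy at M06-2X/def2-TZVP//B3LYP-D3(BJ)/def2-SVP in the gas phase. The two sides then stand at a reaction energy that comes to -35.5 kcal/mol between the separate, relaxed molecules of the two sides, in electronic energy at M06-2X/def2-TZVP//B3LYP-D3(BJ)/def2-SVP in the gas phase. With B3LYP-D3(BJ)/def2-SVP as the reference, M06-2X/def2-TZVP//B3LYP-D3(BJ)/def2-SVP gives a barrier, counted from the separated molecules, that is 5.2 kcal/mol higher, in electronic energy in the gas phase.

The remaining level is ωB97X-D/6-311+G(d,p), a further functional with a further basis set. On the same structures it yields a 15.9 kcal/mol barrier above the separated molecules, in electronic energy at ωB97X-D/6-311+G(d,p)//B3LYP-D3(BJ)/def2-SVP in the gas phase. For the two sides, the step has a reaction energy that comes to -38.8 kcal/mol between the separate, relaxed molecules of the two sides, in electronic energy at ωB97X-D/6-311+G(d,p)//B3LYP-D3(BJ)/def2-SVP in the gas phase. With B3LYP-D3(BJ)/def2-SVP as the reference, ωB97X-D/6-311+G(d,p)//B3LYP-D3(BJ)/def2-SVP gives a barrier, counted from the separated molecules, that is 3.4 kcal/mol higher, in electronic energy in the gas phase.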